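We write the whole step across the top of the board: `[CH:9]#[CH:7].c1cncc([S:6][OH:8])c1>>c1cncc([S@:6]([CH:7]=[CH2:9])=[O:8])c1`. On the left, C7 and C9 are the two ends of a triple bond, and each of them carries one hydrogen and no other group. S6 sits on a pyridine ring, and its other neighbour is O8, which bears H8. The ring has six atoms, one of them nitrogen. One ring carbon lies between that nitrogen and the ring carbon holding S6. On the right there is one molecule. S6 now holds the ring, O8 and C7, while C9 holds two hydrogens, one of them the former H8. So the two ends of the old triple bond receive different partners: C7 takes the sulfur and C9 takes the hydrogen from O8. The ring stays as drawn on both sides.

Reading the two sides against each other, we can list the changes. C9-H8 forms, C7-S6 forms, and O8-H8 breaks, so two bonds form and one breaks. C9-C7 is triple on the left and double on the right, and S6-O8 is single on the left and double on the right. The step drawn here, read from left to right, is a syn addition of a sulfenic acid to an alkyne over five centres, giving the vinyl sulfoxide. The path runs in one stage.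

Before we put anything else on the board, we agree on our terms. Unless something else is named, an energy here is an electronic energy at B3LYP-D3(BJ)/def2-SVP in the gas phase and a barrier is counted from the complex of the two partners. Bond orders are Wiberg bond orders in the IAO basis.

Now we walk along the path from the reactant end. We keep our eyes on H8, O8 and C9, and on S6 and C7. At 25% of the stretch of the path in which the bonds change, the electronic energy at B3LYP-D3(BJ)/def2-SVP in the gas phase is 10.2 kcal/mol above the complex of the two partners, with C9-H8 at 1.75 Å (bond order 0.12), C7-S6 at 2.56 Å (0.15), O8-H8 at 1.01 Å (0.74).

Where does the transition state lie? The transition state is reached at 49% of the stretch of the path in which the bonds change. How high does it stand? The calculation gives a 15.5 kcal/mol barrier in electronic energy above the complex of the two partners at B3LYP-D3(BJ)/def2-SVP in the gas phase. Beside it stands a 19.0 kcal/mol barrier in electronic energy above the complex of the two partners at ωB97M-V/def2-TZVP//B3LYP-D3(BJ)/def2-SVP in the gas phase. How far have the bond changes come at that point? Judged by how far the bond changes have come at the transition state, 40% on average (under 40% early, over 60% late), the transition state is central; the per cent of the stretch says where it lies on the way, which is another measure.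

We look again at H8, at O8 and C9, and at the pair S6 and C7. At 50% of the stretch of the path in which the bonds change, the electronic energy at B3LYP-D3(BJ)/def2-SVP in the gas phase is 15.4 kcal/mol above the complex of the two partners, with C9-H8 at 1.40 Å (bond order 0.42), C7-S6 at 2.36 Å (0.41), O8-H8 at 1.21 Å (0.46). From the point at 50% of that stretch the energy has 33.9 kcal/mol yet to fall to the minimum at the product end of the path. The step has a -18.5 kcal/mol reaction energy in electronic energy between the minima at the two ends of the path at B3LYP-D3(BJ)/def2-SVP in the gas phase.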